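`[H]/[N:8]=[C:6](/CO)[C:5](C)(O)[NH:9]C`

Start with the ring of four reacting atoms at the saddle point, C5, N9, C6 and N8: which bonds change inside it? The step as drawn runs `[H]/[N:8]=[C:6](/CO)[C:5](C)(O)[NH:9]C>>C[NH:9][C:6]1(CO)[NH:8][C:5]1(C)O`. The steps classed with this one are steps that start from one molecule, taken from a public data set and computed anew; they share one pattern of bonds with it: two carbon-nitrogen bonds form, a carbon-nitrogen bond breaks and a carbon-nitrogen double bond becomes a single bond. Membership goes by the changing bonds and by which of them share an atom, not by what else the molecule bears; the largest member has 10 non-hydrogen atoms. What do you see in the reactant? You see an open chain in which two neighbouring carbons, C5 and C6, are joined by a single bond. C5 carries a methyl group, a hydroxyl group and the methylamino nitrogen N9, which has one hydrogen and one methyl group of its own. C6 carries a hydroxymethyl group and a double bond to N8, and N8 has a single hydrogen. Which bonds change? You can read four off the two drawings. C5-N9 breaks. N9-C6 forms, and C5-N8 forms. C6-N8 drops to a single bond. What is new in the product? You now have a three-membered ring of C5, C6 and N8; C6 bears the methylamino group and the hydroxymethyl group, and C5 bears the methyl and hydroxyl groups. B3LYP-D3(BJ)/def2-SVP, gas phase, for energies, geometries and harmonic frequencies alike; in this class one molecule passes through the saddle point, and both barriers count from the minimum at the reactant end of the path. No vibration is ever at rest; what all of them keep at absolute zero is the zero-point energy, and its change enters the barrier. With zero-point energy the barrier of this step reads 63.8 kcal/mol, in electronic energy 65.9 kcal/mol: they differ by the correction, -2.1 kcal/mol. -1.9 kcal/mol is the median correction over 97 of the class's steps, and -3.4 kcal/mol to -1.0 kcal/mol holds four in five of them; the step told here lies inside that range. To estimate a further step of this class, take 1.9 kcal/mol off its electronic barrier and expect to be within 1.5 kcal/mol, as for at least four in five counted steps. The rule's answer for this step is 64.0 kcal/mol, the calculated barrier 63.8 kcal/mol; they part by 0.2 kcal/mol: inside the margin.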